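Start with what you can read off the drawing: `[H]/N=[CH:6]/[C:3](N)=[CH:8]/N>>N=[C:6]=[C:3](N)[CH2:8]N`. Which groups sit on the reacting atoms? C6 carries H6 and a double bond to a nitrogen, and it is joined to C3. C3 carries an amino group and a double bond to C8, and C8 carries a second amino group and one hydrogen. Now look to the right of the arrow. C8 holds two hydrogens beside its amino group, and C6 has no hydrogen left. So what has to happen? C8-H6 forms and C6-H6 breaks, which means that one hydrogen moves from C6 to C8. C3-C6 rises to a double bond, and C3-C8 drops to a single bond. At the saddle point, the reacting atoms H6, C6, C3 and C8 form a ring of four atoms.

You should know where the structures come from. The saddle point and the minima on both sides were optimised at B3LYP-D3(BJ)/def2-SVP, and every other level you meet in this case is a single point on those structures. Two questions are open. How high is the barrier of this hydrogen shift? And how far does its number differ from level to level?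

Let us take the energies in turn. Energies are given in electronic energy at B3LYP-D3(BJ)/def2-SVP in the gas phase, unless something else is named, and a barrier is counted from the minimum at the reactant end of the path. For the shift from C6 to C8, the calculation finds a barrier in electronic energy above the minimum at the reactant end of the path at B3LYP-D3(BJ)/def2-SVP in the gas phase that comes to 69.5 kcal/mol.

What does a single point give at B3LYP/def2-SVP? You get a barrier in electronic energy above the minimum at the reactant end of the path at B3LYP/def2-SVP//B3LYP-D3(BJ)/def2-SVP in the gas phase that comes to 69.2 kcal/mol. Take another level, M06-2X/def2-TZVP. Its single point brings a barrier in electronic energy above the minimum at the reactant end of the path at M06-2X/def2-TZVP//B3LYP-D3(BJ)/def2-SVP in the gas phase that comes to 74.0 kcal/mol. And ωB97M-V/def2-TZVP? Here you read a barrier in electronic energy above the minimum at the reactant end of the path at ωB97M-V/def2-TZVP//B3LYP-D3(BJ)/def2-SVP in the gas phase that comes to 73.0 kcal/mol.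

Now turn to the two ends of the path. What separates the minima? The optimisation level itself has a 27.0 kcal/mol reaction energy in electronic energy between the minima at the two ends of the path at B3LYP-D3(BJ)/def2-SVP in the gas phase. The next single point brings a 26.6 kcal/mol reaction energy in electronic energy between the minima at the two ends of the path at B3LYP/def2-SVP//B3LYP-D3(BJ)/def2-SVP in the gas phase. The remaining two levels give a 24.2 kcal/mol reaction energy in electronic energy between the minima at the two ends of the path at M06-2X/def2-TZVP//B3LYP-D3(BJ)/def2-SVP in the gas phase and a 23.9 kcal/mol reaction energy in electronic energy between the minima at the two ends of the path at ωB97M-V/def2-TZVP//B3LYP-D3(BJ)/def2-SVP in the gas phase.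

Back to the barrier, and to your second question: how far does each level stand from the level of the optimisation? Take the levels in the order you have just met them. For the first, in electronic energy in the gas phase, the change from B3LYP-D3(BJ)/def2-SVP to B3LYP/def2-SVP//B3LYP-D3(BJ)/def2-SVP moves the barrier, counted from the minimum at the reactant end of the path, by 0.2 kcal/mol, which counts as about the same. For the second, in electronic energy in the gas phase, the change from B3LYP-D3(BJ)/def2-SVP to M06-2X/def2-TZVP//B3LYP-D3(BJ)/def2-SVP raises the barrier, counted from the minimum at the reactant end of the path, by 4.6 kcal/mol. And for the third, in electronic energy in the gas phase, the change from B3LYP-D3(BJ)/def2-SVP to ωB97M-V/def2-TZVP//B3LYP-D3(BJ)/def2-SVP raises the barrier, counted from the minimum at the reactant end of the path, by 3.6 kcal/mol.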